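The bonds to be made and broken in `C[C:8](C)([C:1]#[CH:2])[O:4][S@:5](=O)C1CC1>>C[C:8](C)=[C:1]=[CH:2][S:5](=O)(C1CC1)=[O:4]` are C2-S5, which forms, and C8-O4, which breaks. As drawn, from left to right, this step is a [2,3] rearrangement of a propargyl sulfinate to an allenyl sulfone. In the reactant, C8 is a quaternary carbon bearing two methyl groups, O4 and the alkyne carbon C1. C1 is triply bonded to C2, the terminal carbon, which carries one hydrogen. O4 joins C8 to S5, a stereogenic sulfur that also bears a doubly bonded oxygen and a cyclopropyl ring. C2 and S5 stand at the two ends of the chain C2, C1, C8, O4, S5, with no bond between them in the reactant. At the saddle point these reacting atoms form a ring of five atoms. In the product, C2 carries S5 and its hydrogen, and C8, C1 and C2 make up an allene: C1-C8 rises to a double bond, and C2-C1, triple in the reactant, is a double bond. O4-S5 rises to a double bond, which makes S5 a sulfone sulfur with two doubly bonded oxygens and no stereo mark, and C8 is left with its two methyl groups and C1. Both barriers are electronic energies in the gas phase, counted from the reactant at its lowest located minimum, on geometries from B3LYP-D3(BJ)/def2-SVP. From M06-2X/def2-TZVP to ωB97M-V/def2-TZVP this step's barrier goes from 33.4 kcal/mol to 31.5 kcal/mol: by -1.9 kcal/mol. Computed alike, 85 steps of its class show a median move of -2.7 kcal/mol; eight of ten of those steps lie between -3.8 kcal/mol and -1.9 kcal/mol: this step lies at the upper edge of that span. The barrier at ωB97M-V/def2-TZVP of a next step computed alike is estimated by its barrier at M06-2X/def2-TZVP with the class's median added, give or take 1.1 kcal/mol: the sum lay that near in eight of ten or more of the steps counted. Left as they are, this step's two barriers are 1.9 kcal/mol apart; the class's median added gives a sum of 30.7 kcal/mol, 0.8 kcal/mol away: within the allowance. The 85 steps counted include this step.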